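Let us begin with what the forecaster could see: the two structures, the bonds that change, the level, the medium and the question asked. It could not see a single number of the calculation. We write the step on the board as it was drawn: `C/[CH:3]=[N:1]\[NH:6][CH:7](O)[CH:8](C)O>>C[C@@H:3](/[N:1]=[NH+:6]\[CH-:7]O)[C@H:8](C)O`.

Let us read the drawing slowly. On the left, C3 carries a methyl group and is doubly bonded to N1; N1 is joined to N6, N6 to C7, and C7 to C8. C7 and C8 each carry a hydroxyl group, and C8 also carries a methyl group. On the right, C8 is bonded to C3. C7-C8 breaks, C8-C3 forms and C3-N1 drops to a single bond. The two nitrogens are drawn doubly bonded, with a positive formal charge on N6 and a negative one on C7.

The forecaster reasoned that C8 moves as a plain secondary alkyl carbon with no conjugating substituent, a mistaken premise, since the hydroxyl group on C8 is a lone-pair donor. It pictured C8 partly bonded to both C7 and C3 at the transition state. The forecaster judged a shift of this kind orbitally awkward. It thought the hydroxyl groups on C7 and C8 would help a little, and it still expected a barrier set by that awkwardness. The forecaster reasoned that separated charges would place the product above the neutral reactant. It concluded that the transition state should resemble that product. It expected C7-C8 to be substantially stretched and C8-C3 to be already fairly short. The forecaster concluded that the transition state would be late.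

Now we turn to the calculation and ask how high the step stands. Barriers are counted from the minimum at the reactant end of the path; unless something else is named they are given in electronic energy, in the gas phase, at M06-2X/def2-TZVP//B3LYP-D3(BJ)/def2-SVP. For this step the calculation arrives at a barrier of 92.8 kcal/mol in electronic energy above the minimum at the reactant end of the path at M06-2X/def2-TZVP//B3LYP-D3(BJ)/def2-SVP in the gas phase. The blind forecast of 44.0 kcal/mol for the barrier in electronic energy above the minimum at the reactant end of the path at M06-2X/def2-TZVP//B3LYP-D3(BJ)/def2-SVP in the gas phase lies 48.8 kcal/mol under the calculated value. We write the ends of the path beside it: the computed step has a 37.0 kcal/mol reaction energy in electronic energy between the minima at the two ends of the path at M06-2X/def2-TZVP//B3LYP-D3(BJ)/def2-SVP in the gas phase.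

Now the geometry, and we take the bond that is lost. For C7-C8 we write down a C7-C8 distance of 1.54 Å at the reactant end of the path and then a C7-C8 distance of 2.60 Å at the transition state. The forecast of 2.25 Å for C7-C8 is 0.35 Å shorter than the calculated value. We move over to the bond being made. For C8-C3 the computed path ends with a C8-C3 distance of 1.59 Å at the product end of the path, and the optimised transition state has a C8-C3 distance of 2.36 Å at the transition state. The forecast of 2.10 Å for C8-C3 is 0.26 Å shorter than the calculated value. Side by side, C7-C8 at the transition state, 2.60 Å, is longer than C8-C3, 2.36 Å.

We leave the lengths and take up the electrons. Bond orders are Wiberg bond orders in the IAO basis and charges are IAO charges, at B3LYP-D3(BJ)/def2-SVP. We go through the three carbons one at a time. On C8 we have a charge of 0.08 e on C8 at the reactant end of the path and then a charge of -0.13 e on C8 at the transition state. On C3 we have a charge of -0.05 e on C3 at the reactant end of the path and then a charge of 0.04 e on C3 at the transition state. C7 shows a charge of 0.21 e on C7 at the reactant end of the path and then a charge of 0.21 e on C7 at the transition state.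

Now the bonds themselves. The two carbon-carbon bonds show a bond order of 0.34 for C8-C3 and a bond order of 0.24 for C7-C8. The two carbon-nitrogen bonds show a bond order of 1.41 for C7-N6 and a bond order of 1.56 for C3-N1. How far has each of the carbon-carbon bonds come? C7-C8 stands at 76% of its change in bond order, while C8-C3 stands at 36% of its change in bond order. At the transition state, C7-C8 is further along than C8-C3. And over the whole path? Along the path the bonds change in one stage. For the overall position of the transition state, the two forming and breaking bonds have made 56% of their change in bond order on average at the transition state. The blind forecast that the transition state would be late does not hold: the transition state is central.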